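`c1ccc([C:9]2=[C:5](c3ncco3)[CH2:4][C:8](=[O:7])[CH2:2]2)cc1>>[O+:7]#[C-:8].c1ccc([C:9](=[CH2:2])[C:5](c2ncco2)=[CH2:4])cc1`

`FC(F)(F)[C:5]1=[C:9](c2ccccc2)[CH2:2][C:8](=[O:7])[CH2:4]1>>[O+:7]#[C-:8].FC(F)(F)[C:5]([C:9](c1ccccc1)=[CH2:2])=[CH2:4]`

Each of the two reactions drawn here, read from left to right, is a cheletropic loss of carbon monoxide from a cyclic ketone to a diene.

One change separates the two structures: the group on C5. The oxazol-2-yl member carries a five-membered ring there, with one oxygen and one nitrogen in it, tied to C5 through the ring carbon between those two heteroatoms. The trifluoromethyl member carries a carbon with three fluorines. The rest of the drawing is common to both.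

Each reactant is a five-membered carbon ring made of C2, C8, C4, C5 and C9. C8 is the ketone carbon, double-bonded to O7, and the methylene carbons C2 and C4 flank it. C5 and C9 share the ring's double bond, and C9 bears a phenyl group.

In both reactions C2-C8 and C4-C8 break, so C8 and O7 leave the ring as one unit, and C8-O7 goes from a double bond as drawn to a triple bond. C2-C9 rises to a double bond, C5-C4 rises to a double bond, and C9-C5 drops to a single bond. No two unbonded atoms become bonded.

Note the position: the changed group sits on C5, which keeps its three neighbours, and C5 is next to C4, an end of a breaking bond.

The products are carbon monoxide and an open-chain diene running C2, C9, C5, C4, with methylene ends at C2 and C4 and the phenyl group and the changed group still on C9 and C5.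

Two barriers that lie 1.0 kcal/mol or less apart count as too close to call; one set of geometries, from the gas phase, serves both media; the kind of energy and the level stay the same throughout: electronic energy, at B3LYP-D3(BJ)/def2-SVP; a barrier means, for both members, the height above the reactant at its lowest located minimum. In the gas phase one finds a barrier of 56.8 kcal/mol for the oxazol-2-yl member and of 55.6 kcal/mol for the trifluoromethyl member; the gap is 1.2 kcal/mol, and the lower barrier is the trifluoromethyl member's. For the oxazol-2-yl member the barrier in a conductor-like polarizable continuum model of acetonitrile is 59.1 kcal/mol, for the trifluoromethyl member it is 57.7 kcal/mol, a gap of 1.4 kcal/mol with the trifluoromethyl member as the lower. The barriers move by +2.3 kcal/mol for the oxazol-2-yl member and by +2.1 kcal/mol for the trifluoromethyl member between the gas phase and the conductor-like model of acetonitrile; taken as the trifluoromethyl member's barrier less the oxazol-2-yl member's, the gap is -1.2 kcal/mol in the gas phase and -1.4 kcal/mol in the conductor-like model of acetonitrile, a move of 0.2 kcal/mol. Taking the counted pairs of the class together, 320 pairs of 264 reactions, the same change of medium moves a barrier by 2.0 kcal/mol in the median and a pair's gap by 0.3 kcal/mol, sizes without sign; eight of ten gaps move by 0.6 kcal/mol or less; where the gap is called in the gas phase, in 131 pairs, the order holds in the conductor-like model of acetonitrile in 116, turns in none and is too close to call in 15; this pair is among those counted. For a further pair of this class, the gap in the conductor-like model of acetonitrile is estimated as the gap in the gas phase, plus or minus 0.6 kcal/mol in eight cases of ten; the barriers themselves move at least twice as far: 2.0 kcal/mol in the median against 0.3 kcal/mol; what is counted is what the change of medium does to a pair's gap, not the error of the continuum model. This pair's own move of the gap, 0.2 kcal/mol, lies within the 0.6 kcal/mol that covers eight cases of ten; the trifluoromethyl member has the lower barrier in the gas phase and in the conductor-like model of acetonitrile alike: the order holds.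

How often such an estimate holds was counted on some computed cases of the class; for further cases it may hold less often.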